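`CNC(=O)[CH2:2][CH2:1][Se@:8](C)=[O:4]`

Which bonds have to be made and which broken among the named atoms, H2-O4, H2-C2 and C1-Se8, in `CNC(=O)[CH2:2][CH2:1][Se@:8](C)=[O:4]>>CNC(=O)[CH:2]=[CH2:1].C[Se:8][OH:4]`? As drawn, from left to right, this step is a selenoxide syn elimination.

What does the reactant hold at these atoms? It is one open chain with no ring. At one end stands a methylamide group, whose carbonyl carbon is bonded to C2. C2 is a methylene carbon: it bears H2 and a second hydrogen, and it is bonded to C1. C1 is a methylene carbon too, bonded to C2 and Se8. Se8 carries three partners: C1, a methyl group and O4, with O4 drawn doubly bonded to it. Se8 is also drawn with a defined configuration.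

Which bonds change between these atoms? H2-O4 forms: H2 ends up on the oxygen that sits on Se8. H2-C2 breaks in the same step, and C2 gives up that hydrogen. C1-Se8 breaks as well, and this cuts the selenium away from the carbon chain.

What stays as drawn? The methylamide group and the methyl group on selenium remain untouched. The selenium-oxygen link also remains, drawn double on the left and single on the right.

What is new in the products? In `[CH2:1]=[CH:2]C(=O)NC`, C2-C1 rises to a double bond, so C2 bears one hydrogen and C1 is a methylene end. In `C[Se:8][OH:4]`, Se8 bears only the methyl group and O4, and O4 bears the former H2.

On geometries from B3LYP-D3(BJ)/def2-SVP throughout: electronic energies in the gas phase, with barriers from the reactant at its lowest located minimum. +2.8 kcal/mol: by so much this step's barrier moves from B3LYP-D3(BJ)/def2-SVP, 20.7 kcal/mol, to B3LYP-D3(BJ)/def2-TZVP, 23.5 kcal/mol. Of its class 62 steps are computed alike: for them that move has a median of +2.6 kcal/mol, and eight of ten lie between +1.8 kcal/mol and +3.2 kcal/mol: this step lies inside that span. What to allow for on a next step of this class computed alike: 0.8 kcal/mol around the barrier at B3LYP-D3(BJ)/def2-SVP with the class's median added, as in eight of ten or more of these steps. For this step too the sum came within the allowance: 23.3 kcal/mol, 0.2 kcal/mol from its barrier at B3LYP-D3(BJ)/def2-TZVP; with nothing added the two barriers lie 2.8 kcal/mol apart; this step is itself among the 62 steps counted.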